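The task is to follow the step `CC(=O)[C:9]#[N+:3][S-:1].c1coc([C:5]#[N:6])n1>>CC(=O)[c:9]1[n:3][s:1][c:5](-c2ncco2)[n:6]1` along its path, to place its transition state and to state the height of its barrier.

Two bonds have to be made, C9-N6 and S1-C5, and no bond has to be broken. C9-N3 and N6-C5 are drawn as triple bonds on the left, and both stand inside the new ring on the right. The molecule `CC(=O)[C:9]#[N+:3][S-:1]` carries an acetyl group on C9. C9 is triply bonded to N3, N3 bears a formal positive charge, and S1, joined to N3, bears a formal negative charge. The other molecule, `[N:6]#[C:5]c1ncco1`, is a five-membered ring with one oxygen and one nitrogen that carries a cyano group. That cyano group is made of C5 and N6. The atoms C9, N3 and S1 form a chain, and its ends C9 and S1 are the atoms that take up N6 and C5. The drawn product `CC(=O)[c:9]1[n:3][s:1][c:5](-c2ncco2)[n:6]1` has two five-membered rings and no formal charges. The new ring runs through C9, N3, S1, C5 and N6, with the acetyl group on C9 and the old ring on C5. The oxygen-containing ring is drawn alike on both sides.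

The step drawn here, read from left to right, is a 1,3-dipolar cycloaddition of a nitrile sulfide to a nitrile.

What follows is electronic energy at B3LYP-D3(BJ)/def2-SVP in the gas phase wherever nothing else is named, with each barrier counted from the complex of the two partners. By bond order is meant the Wiberg bond order in the IAO basis. Along the path the bonds change in one stage.

The atoms to watch on the path are C9 with N6 and S1 with C5. In the calculation, at 26% of the stretch of the path in which the bonds change the electronic energy at B3LYP-D3(BJ)/def2-SVP in the gas phase is 8.4 kcal/mol above the complex of the two partners, with C9-N6 at 2.34 Å (bond order 0.13), S1-C5 at 2.65 Å (0.18).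

Where does the transition state lie? The transition state lies at 37% of the stretch of the path in which the bonds change.

How far have the two forming bonds changed in bond order there? The two forming bonds have made 20% of their change in bond order at the transition state, on average: by that measure (under 40% early, over 60% late) it is early; where it lies on the way, in per cent of the stretch, is another measure.

How high is the barrier at that transition state? The climb comes out as a barrier in electronic energy above the complex of the two partners at B3LYP-D3(BJ)/def2-SVP in the gas phase that comes to 9.1 kcal/mol. Beside it stands a barrier in electronic energy above the complex of the two partners at ωB97M-V/def2-TZVP//B3LYP-D3(BJ)/def2-SVP in the gas phase that comes to 10.7 kcal/mol.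

The bonds to read next are again C9-N6 and S1-C5. At 98% of the stretch of the path in which the bonds change the electronic energy at B3LYP-D3(BJ)/def2-SVP in the gas phase is 39.3 kcal/mol below the complex of the two partners, with C9-N6 at 1.41 Å (bond order 1.19), S1-C5 at 1.86 Å (1.06).

At 98% of that stretch the path is not yet at its end: the energy there lies 9.8 kcal/mol above the minimum at the product end of the path. The step comes out with a reaction energy of -49.1 kcal/mol in electronic energy between the minima at the two ends of the path at B3LYP-D3(BJ)/def2-SVP in the gas phase. B3LYP-D3(BJ)/def2-SVP puts this step's reaction energy too high: on the same geometries ωB97M-V/def2-TZVP gives -57.9 kcal/mol.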